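Which groups sit on the reacting atoms of `COC(=O)C[N+:9](=[CH2:8])[O-:4].C[C:2]([N+](=O)[O-])=[CH2:3]>>COC(=O)C[N:9]1[CH2:8][C@@:2](C)([N+](=O)[O-])[CH2:3][O:4]1`? As drawn, from left to right, this step is a 1,3-dipolar cycloaddition of a nitrone to an alkene.

What does the nitrone `[CH2:8]=[N+:9]([O-:4])CC(=O)OC` carry? Its N9 has a formal positive charge, a double bond to the methylene end C8, a single bond to the negatively charged O4, and a methylene group leading to the methyl ester group. C8 carries hydrogens alone besides N9.

What does the alkene `[CH2:3]=[C:2](C)[N+](=O)[O-]` carry? C2 holds a methyl group and a nitro group. C3, at the other end of the double bond, is a methylene end.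

Which bonds change? C8-C2 forms, joining the carbon end of the nitrone to the substituted alkene carbon. O4-C3 forms, joining the oxygen of the nitrone to the methylene end of the alkene. C8-N9 drops to a single bond, and C2-C3 drops to a single bond.

What does the product `COC(=O)C[N:9]1[CH2:8][C@@:2](C)([N+](=O)[O-])[CH2:3][O:4]1` contain? Its ring of five atoms holds N9, C8, C2, C3 and O4. N9 and O4 are neutral as drawn, and C2 is a stereocentre.

The barriers told here are electronic energies, all at B3LYP-D3(BJ)/def2-SVP; as its zero a barrier has the separated molecules; the structures are the gas-phase ones throughout, and a solvent model is laid on them in single-point calculations. For this step a barrier of 4.1 kcal/mol in a conductor-like polarizable continuum model of acetonitrile stands beside one of 3.3 kcal/mol in the SMD (solvation model based on density) continuum model of acetonitrile; the shift with the change of model is -0.8 kcal/mol. Across the 513 steps counted in this class, this change of model moves the barrier by -0.6 kcal/mol in the median; -1.0 kcal/mol to -0.1 kcal/mol covers eight of ten steps; this step belongs to those counted and lies within that span. As for a further step of this class, its barrier in the conductor-like model of acetonitrile less 0.6 kcal/mol stands for the one in the SMD model of acetonitrile, in most cases within 0.5 kcal/mol (so far does the span reach from its median); the margin is as wide as the shift scatters in the class and says nothing of a model's accuracy; with 0.5 kcal/mol of margin on 0.6 kcal/mol, eight cases of ten share the sign of the shift, while its size runs from -1.0 kcal/mol to -0.1 kcal/mol. Carried out on this step, the rule gives 4.1 kcal/mol less 0.6 kcal/mol, that is 3.5 kcal/mol, and the calculation in the SMD model of acetonitrile has 3.3 kcal/mol; the gap, 0.2 kcal/mol, lies inside the margin; the barrier in the conductor-like model of acetonitrile, left as it is, lies 0.8 kcal/mol from the value computed in the SMD model of acetonitrile.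

How often such an estimate holds was counted on some computed cases of the class; for further cases it may hold less often.

The path computed for this step runs through the exo saddle point, though the endo one is lower in energy.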